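Let us begin with what is drawn on the board. On the left stands `CC(C)C=[C:2]=[O:4]`, with C2 doubly bonded to O4 and an isopropyl group on the carbon attached to C2. Beside it stands `O=[C:5]=[CH:6]C(F)(F)F`, with C5 doubly bonded to C6. A trifluoromethyl group and one hydrogen are bonded to C6, while C5 carries a second oxygen that takes no part in the new bonds. On the right stands `CC(C)/C=C1/OC(=O)[C@@H]1C(F)(F)F`, which has a four-membered ring.

Now we trace the atoms. Two bonds form, C6-C2 and C5-O4. C2-O4 drops to a single bond, and C6-C5 drops to a single bond. The ring runs through C2, O4, C5 and C6, and C2 keeps its double bond to the carbon that bears the isopropyl group. C5 keeps its other oxygen as a carbonyl group.

As drawn, from left to right, this step is a [2+2] cycloaddition of two ketenes to a 4-alkylidene beta-lactone (the diketene type).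

What does one make of these groups with only the structures in hand? The forecaster reasoned that the isopropyl group would push electron density into its ketene. It reasoned that the trifluoromethyl group would pull density away from the other ketene and leave C5 strongly electrophilic. The forecaster expected the electron-rich ketene to attack the electron-poor one. The forecaster judged that C6-C2 would be the bond that locks the ring, and it thought the contact of O4 with C5 would be softer and more reversible. The forecaster expected C6-C2 to lead and C5-O4 to close afterward. It pictured a path with two stages through a single transition state. The forecaster expected a moderate barrier from so reactive a pairing. The forecaster reasoned that one bond well formed and the other barely begun should put the transition state around the middle of the path.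

Time to walk the path from the reactant end, and we need our conventions on the board. For the energies, what follows is electronic energy at B3LYP-D3(BJ)/def2-SVP in the gas phase wherever nothing else is named, with each barrier counted from the complex of the two partners. For the bonds, the charges are IAO charges and the bond orders are of Wiberg's kind, in the IAO basis.

We put a finger on the two atom pairs that have to bond: at 1% of the stretch of the path in which the bonds change the electronic energy at B3LYP-D3(BJ)/def2-SVP in the gas phase is 16.5 kcal/mol above the complex of the two partners, with C6-C2 at 2.38 Å (bond order 0.09), C5-O4 at 2.78 Å (0.02).

Where along this stretch does the crest of the path stand? The transition state comes at 42% of the stretch of the path in which the bonds change. What do those same two atom pairs look like up there? At the crest we find at 42% of the stretch of the path in which the bonds change the electronic energy at B3LYP-D3(BJ)/def2-SVP in the gas phase is 32.3 kcal/mol above the complex of the two partners, with C6-C2 at 1.65 Å (bond order 0.71), C5-O4 at 2.42 Å (0.16). At the transition state, C6-C2 is further along than C5-O4.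

How high is that crest? The climb comes out as a barrier in electronic energy above the complex of the two partners at B3LYP-D3(BJ)/def2-SVP in the gas phase that comes to 32.3 kcal/mol. Right beside it the calculation places a barrier in electronic energy above the complex of the two partners at ωB97M-V/def2-TZVP//B3LYP-D3(BJ)/def2-SVP in the gas phase that comes to 34.9 kcal/mol. The blind forecast of 20.0 kcal/mol for the barrier in electronic energy above the complex of the two partners at B3LYP-D3(BJ)/def2-SVP in the gas phase was 12.3 kcal/mol too low. As for the place of the saddle point, the blind forecast that the transition state would be central holds: judged by how far the bond changes have come, the transition state is central.

Do the two new bonds change as a pair, or one behind the other? For that we take each bond on its own and ask where its change is at the midpoint. C6-C2 reaches half of its change at 30% of the stretch of the path in which the bonds change. Its partner gets the same question: C5-O4 reaches half of its change at 69% of that stretch. The sequence: the blind forecast that C6-C2 would change before C5-O4 along the path holds: along the path C5-O4 lags behind C6-C2. The forecast that the path would run in two stages does not hold: the path has a single stage.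

Now we move over the crest and keep our eyes on the same two atom pairs, since these are the ones that make the ring. On the far side of the crest we find at 74% of the stretch of the path in which the bonds change the electronic energy at B3LYP-D3(BJ)/def2-SVP in the gas phase is 18.4 kcal/mol above the complex of the two partners, with C6-C2 at 1.53 Å (bond order 0.91), C5-O4 at 1.82 Å (0.58).

At 74% of that stretch the path is not yet at its end: the energy there lies 42.3 kcal/mol above the minimum at the product end of the path. The whole step comes out with a -23.9 kcal/mol reaction energy in electronic energy between the minima at the two ends of the path at B3LYP-D3(BJ)/def2-SVP in the gas phase.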